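Look at what sits around the reacting atoms in `c1[nH]c(c2c(-c3cc4c(cc3)oc(n4)N)nn(c2[n:8]1)C(C)C)=O.C[CH2:9][Br:4]>>C(C)(C)n1nc(-c2ccc3c(c2)nc(N)o3)c2c1[n+:8]([CH2:9]C)c[nH]c2=O.[Br-:4]`. N8 is a ring nitrogen with no hydrogen on it. One neighbour is a ring carbon bearing a single hydrogen; the other is the fusion carbon, which is also bonded to the ring nitrogen that carries the isopropyl group. And C9? It is a methylene carbon with a methyl group and Br4 on it. Compare the two sides: N8-C9 forms and C9-Br4 breaks. In the product, N8 carries an ethyl group and a positive formal charge, and bromide stands apart as the anion.

As drawn, the step is a substitution of halide by the ring nitrogen of a pyridine-type ring.

What is open here? How high does the barrier lie, which kind of energy do you quote it in, and from which zero do you count it? Let us fix the terms: the measure is gas-phase electronic energy, from the separated molecules, except where stated. Behind geometries and energies stands OrbMol v2, a neural network potential.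

So how high is it? In the calculation the step carries a 37.1 kcal/mol barrier in electronic energy above the isolated molecules. The barrier belongs to one initial conformer.

Now leave the bare electronic energy. Treating low modes after Grimme gives each vibration an entropy between that of a harmonic oscillator and that of a free rotor, closer to the rotor the softer the vibration, while zero-point energy and enthalpy stay harmonic. What does the same saddle point look like on that scale? The calculation arrives at a 50.6 kcal/mol barrier in free energy (1 atm, 298 K, Grimme's treatment of low modes) above the isolated molecules. On the scale of free energy, the barrier from the separated molecules stands 13.5 kcal/mol above its value in electronic energy.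

And the zero? With two partners you have two on offer: the separated molecules, or the minimum that the two form with each other. Back in electronic energy, the second zero yields a 40.6 kcal/mol barrier in electronic energy above the two partners' complex. The electronic barrier is 3.5 kcal/mol higher from the partners' complex than from the isolated molecules. In free energy, the same saddle point stands at a 42.3 kcal/mol barrier in free energy above the two partners' complex. The potential was trained to match ωB97M-V with def2-TZVPD.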